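I begin at the reactant end of the path, with the ring whole. The step as drawn is `C[C:9]1=[CH:6][CH:3]=[C:4](Cl)[CH2:10][S:7](=O)(=O)[CH2:2]1>>C[C:9](/[CH:6]=[CH:3]\[C:4](Cl)=[CH2:10])=[CH2:2].O=[S:7]=O`. I read the reactant `C[C:9]1=[CH:6][CH:3]=[C:4](Cl)[CH2:10][S:7](=O)(=O)[CH2:2]1` atom by atom. The ring has seven atoms. Going round it I meet C9, C6, C3, C4, C10, S7 and C2. S7 is the sulfur, and it carries two oxygens. It is bonded to two methylene carbons, C10 and C2. C9 bears the methyl group and C4 bears the chlorine. C6 and C3 each carry one hydrogen. The ring holds two carbon-carbon double bonds, C6-C9 and C4-C3.

Now the right side. I see two species, `[CH2:2]=[C:9](C)/[CH:6]=[CH:3]\[C:4](=[CH2:10])Cl` and `O=S=O`. The sulfur leaves with both its oxygens. The six carbons stay in one open chain, running C2, C9, C6, C3, C4, C10.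

The step drawn here, read from left to right, is a cheletropic loss of sulfur dioxide from a 2,7-dihydrothiepine 1,1-dioxide to a hexa-1,3,5-triene whose middle double bond is cis along the chain.

Two bonds break: C10-S7 and C2-S7. C10-C4 rises to a double bond. C3-C6 rises to a double bond. C9-C2 rises to a double bond. C4-C3 drops to a single bond, and C6-C9 drops to a single bond. That leaves me with open matters about the two carbon-sulfur bonds and about the height of the climb.

I fix my terms now. Bond orders are Wiberg bond orders in the IAO basis and charges are IAO charges. Barriers are counted from the minimum at the reactant end of the path; unless something else is named they are given in electronic energy, in the gas phase, at B3LYP-D3(BJ)/def2-SVP.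

I look at C10-S7 and C2-S7 along the path. Once 25% of the stretch of the path in which the bonds change lies behind, the electronic energy at B3LYP-D3(BJ)/def2-SVP in the gas phase has come to 13.9 kcal/mol above the minimum at the reactant end of the path; C10-S7 measures 2.23 Å (bond order 0.47), C2-S7 measures 1.90 Å (0.67).

Do C10-S7 and C2-S7 part together or one after the other? Along the path C2-S7 lags behind C10-S7. Along the path the bonds change in one stage. C10-S7 has made half of its change by 35% of the stretch of the path in which the bonds change, and C2-S7 has made half of its change by 54% of that stretch.

With C10-S7 and C2-S7 in view, where does the transition state lie? The transition state comes at 51% of that stretch. Which of the two bonds has come further there? C10-S7 is further along than C2-S7 at the transition state. How far have C10-S7 and C2-S7 come there? At the transition state the two breaking bonds stand, on average, at 60% of their change in bond order; under 40% counts as early and over 60% as late, so it is central; the per cent of the stretch measures something else, the place on the way.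

How high is the transition state for the loss of S7? The calculation gives a 20.1 kcal/mol barrier above the minimum at the reactant end of the path, in electronic energy at B3LYP-D3(BJ)/def2-SVP in the gas phase. Beside it stands a 37.1 kcal/mol barrier above the minimum at the reactant end of the path, in electronic energy at ωB97M-V/def2-TZVP//B3LYP-D3(BJ)/def2-SVP in the gas phase.

I look again at C10-S7 and C2-S7. Once 98% of the stretch of the path in which the bonds change lies behind, the electronic energy at B3LYP-D3(BJ)/def2-SVP in the gas phase has come to 13.2 kcal/mol above the minimum at the reactant end of the path; C10-S7 measures 2.94 Å (bond order 0.03), C2-S7 measures 2.69 Å (0.10). From the point at 98% of that stretch the energy has 3.6 kcal/mol yet to fall to the minimum at the product end of the path. The step has a reaction energy between the minima at the two ends of the path, in electronic energy at B3LYP-D3(BJ)/def2-SVP in the gas phase that comes to 9.6 kcal/mol. The def2-SVP basis is too small for the bonds of oxidised sulfur. B3LYP-D3(BJ)/def2-SVP puts this step's reaction energy too low: on the same geometries ωB97M-V/def2-TZVP gives +20.0 kcal/mol.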